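The tert-butoxy member: `CC(C)(C)O[C@@H:8]1[C:2](C)=[CH:4][O:1]1>>CC(C)(C)O/[CH:8]=[C:2](\C)[CH:4]=[O:1]`

The acetoxy member: `CC(=O)O[C@@H:8]1[O:1][CH:4]=[C:2]1C>>CC(=O)O/[CH:8]=[C:2](\C)[CH:4]=[O:1]`

The two reactions shown share their class: either one, taken from left to right as drawn, is a four-electron ring opening of a 2H-oxete.

One swap only: C8 carries a tert-butoxy group in the tert-butoxy member and an acetoxy group in the acetoxy member. Left-hand side of each reaction: a four-membered ring of one oxygen and three carbons. Going round it: O1, C8, C2, C4 and back to O1, with the double bond between C4 and C2. Right-hand side of each: an open chain running O1, C4, C2, C8.

Now the bonds, the same in both members. O1-C8 breaks, and that is what opens the ring. O1-C4 rises to a double bond. C2-C8 rises to a double bond. C4-C2 drops to a single bond. No pair of atoms is newly joined on the right-hand side.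

Where the swapped group sits: on both sides it is tied to C8 through its own oxygen, so it stands directly on an atom whose bonds change. On the left, C8 is the ring carbon bonded to O1; on the right, it is the end of the chain, double-bonded to C2. Beyond that oxygen, further off, come the tert-butyl group of the tert-butoxy member and the acetyl group of the acetoxy member, and none of their bonds changes.

Two reaction energies within 1.0 kcal/mol of each other are too close to call; otherwise the more negative one is named as the lower; structures are not part of the comparison: reactants and products are those optimised at B3LYP-D3(BJ)/def2-SVP for both levels; only the level changes; the reaction energies stay electronic and in the gas phase; one definition serves both members: right-hand side less left-hand side, taken between the reactant and the product, each at its lowest located minimum.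

At B3LYP/def2-SVP the tert-butoxy member shows a reaction energy of -31.3 kcal/mol, the acetoxy member one of -30.2 kcal/mol, so that the tert-butoxy member lies 1.1 kcal/mol lower.

The tert-butoxy member has a reaction energy of -31.7 kcal/mol at B3LYP-D3(BJ)/def2-SVP, the acetoxy member one of -30.8 kcal/mol; the two differ by 0.9 kcal/mol: too close to call.

Subtracting the tert-butoxy member's reaction energy from the acetoxy member's gives the energy of a formal exchange: the acetoxy member's reaction forwards, the tert-butoxy member's backwards.

The step from B3LYP/def2-SVP to B3LYP-D3(BJ)/def2-SVP changes the reaction energy of the tert-butoxy member by -0.4 kcal/mol and that of the acetoxy member by -0.6 kcal/mol; that takes the difference from +1.1 kcal/mol to +0.9 kcal/mol: a change of 0.2 kcal/mol.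

Within the class (368 counted pairs from 264 reactions), the median shift of a reaction energy is 0.6 kcal/mol in size, the median change of a difference 0.3 kcal/mol; eight in ten differences change by 0.6 kcal/mol or less; ranking is possible at B3LYP/def2-SVP for 310 pairs: at B3LYP-D3(BJ)/def2-SVP the ranking comes out the same in 297, opposite in none, too close to call in 13; this pair is part of that count.

If the pair is a new one of this class, carry the difference at B3LYP/def2-SVP over unchanged; eight times out of ten the difference at B3LYP-D3(BJ)/def2-SVP lies within 0.6 kcal/mol of that; of the 310 ranked pairs the ranking survives in 297; the 0.3 kcal/mol of a difference compares with 0.6 kcal/mol for a reaction energy on its own: at least double; the 0.6 kcal/mol reflects how the differences scatter, not how accurate either level is.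

This pair: a change of 0.2 kcal/mol in the difference, within the 0.6 kcal/mol that covers eight pairs in ten; and a ranking is possible at B3LYP/def2-SVP (the tert-butoxy member lower) but not at B3LYP-D3(BJ)/def2-SVP.

How often such an estimate holds was counted on some computed cases of the class; for further cases it may hold less often.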